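Read the groups off the reacting atoms in `C[C:2]#[N+:8][S-:7].FC(F)(F)/[N:4]=[CH:6]/c1ccccc1>>C[C:2]1=[N:8][S:7][N:4](C(F)(F)F)[C@H:6]1c1ccccc1`: a methyl group sits on C2, a trifluoromethyl group on N4, and a phenyl ring and one hydrogen on C6.

The step drawn here, read from left to right, is a 1,3-dipolar cycloaddition of a nitrile sulfide to an imine.

This way round is one of two ways in which these two partners could add; calculation alone does not settle which way such partners take in an experiment.

The left-hand partner, `C[C:2]#[N+:8][S-:7]`, is a chain of four heavy atoms: the methyl carbon, C2, N8 and S7. C2 is joined to N8 by a triple bond, N8 carries a formal plus charge, and S7, at the end of the chain, carries a formal minus charge. The other partner, `FC(F)(F)/[N:4]=[CH:6]/c1ccccc1`, is the imine, with a double bond between N4 and C6; the trifluoromethyl group is bonded to N4 through its carbon, which holds three fluorines.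

On the product side stands one neutral molecule, `C[C:2]1=[N:8][S:7][N:4](C(F)(F)F)[C@H:6]1c1ccccc1`, with no formal charges left on it. It carries a new five-membered ring of two carbons, two nitrogens and one sulfur. Two bonds are new: C2-C6 forms between the nitrile carbon and the imine carbon, and S7-N4 forms between the sulfur and the imine nitrogen. No bond is lost outright. C2-N8, drawn triple on the left, drops to a double bond. C6-N4, drawn double on the left, drops to a single bond. S7 had one bond in the chain and has two in the ring, to N8 and N4. The drawing gives C6 one defined configuration, with four different groups on it: C2, N4, the phenyl ring and hydrogen.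

By reaction energy is meant the difference between the separate, relaxed molecules of the two sides; both levels are run on one set of geometries, from B3LYP-D3(BJ)/def2-SVP; the comparison is of electronic energies in the gas phase.

This step's reaction energy reads -23.0 kcal/mol at B3LYP-D3(BJ)/def2-SVP and -20.8 kcal/mol at B3LYP-D3(BJ)/def2-TZVP; that is a shift of +2.2 kcal/mol.

Over 69 counted steps of this class, the shift has its median at +5.1 kcal/mol; +3.6 kcal/mol to +6.6 kcal/mol holds eight of ten; not among those counted, this step lies under that span.

For a further step in this class, the reaction energy at B3LYP-D3(BJ)/def2-TZVP is estimated as the one at B3LYP-D3(BJ)/def2-SVP plus 5.1 kcal/mol, with a margin of 1.5 kcal/mol (how far the span above reaches from its median); it is the shift's spread that the margin measures: how near either level comes to the true value is another matter.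

Applied to this step, the rule turns -23.0 kcal/mol into -17.9 kcal/mol (plus 5.1 kcal/mol); at B3LYP-D3(BJ)/def2-TZVP the calculation gives -20.8 kcal/mol; 2.9 kcal/mol apart, outside the margin. On the same geometries the more reliable ωB97M-V/def2-TZVP gives this step a reaction energy of -32.3 kcal/mol.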